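Notes on one ring closure, to reread later. Start with what the forecaster could see and what it could not: the structures, the bonds that change, the level and the medium were in view, and no number of the calculation was.

The step as drawn is `CC[C:3](/[CH:2]=[N:9]/c1ccoc1)=[N+:4]=[N-:1]>>CC[c:3]1[cH:2][n:9](-c2ccoc2)[n:1][n:4]1`. As drawn, from left to right, this step is a ring closure of an alpha-diazoimine to a 1,2,3-triazole.

Read the left side along the chain. C3 is the diazo carbon. It carries the ethyl group, it is bonded to N4, and N4 is bonded to the terminal N1. As drawn, N4 has the formal positive charge and N1 the formal negative one. On its other side C3 is bonded to C2, which carries one hydrogen and has a double bond to N9. N9 bears the furan ring. The right side is a five-membered ring with the ethyl group and the furan ring still attached. N9-N1 forms and nothing breaks. The two nitrogen ends of the chain join.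

From these structures the forecaster reasoned that one pericyclic event would close the chain N1, N4, C3, C2, N9. It pictured the lone pair on N9 and the diazo pi system folding together in a single concerted motion. It argued that the closure would demand no charge separation beyond what the diazo group already carries. The forecaster judged that the ethyl group and the furan ring would matter only at the margin. It assumed that the cost of bringing N9 near N1 would be part of the free energy barrier. For the transition state the forecaster expected a long N9-N1 bond, short of the final single bond yet well inside the open-chain separation. It concluded that the transition state would be central.

Now the calculation. Unless something else is named, barriers are counted from the minimum at the reactant end of the path and given in free energy (low modes after Grimme, 1 M), in the gas phase, at ωB97M-V/def2-TZVP//B3LYP-D3(BJ)/def2-SVP. In the computed path, the path runs in one stage.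

The climb from the open chain is a 9.8 kcal/mol barrier at ωB97M-V/def2-TZVP//B3LYP-D3(BJ)/def2-SVP in the gas phase, in free energy (low modes after Grimme, 1 M), above the minimum at the reactant end of the path. The blind forecast of 13.0 kcal/mol for the barrier in free energy (low modes after Grimme, 1 M) above the minimum at the reactant end of the path at ωB97M-V/def2-TZVP//B3LYP-D3(BJ)/def2-SVP in the gas phase proved 3.2 kcal/mol too high. The step as a whole carries a reaction energy of -21.7 kcal/mol at ωB97M-V/def2-TZVP//B3LYP-D3(BJ)/def2-SVP in the gas phase, in free energy (low modes after Grimme, 1 M), between the minima at the two ends of the path.

On to the forming bond. The optimised transition state has an N9-N1 distance of 2.25 Å at the transition state. The forecast of 2.05 Å for N9-N1 proved 0.20 Å too short. At the other end of the path the ring has an N9-N1 distance of 1.35 Å at the product end of the path.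

Then the electrons. Charges are IAO charges and bond orders are Wiberg bond orders in the IAO basis, at B3LYP-D3(BJ)/def2-SVP. The two atoms that join start out as N9 with a charge of -0.30 e at the reactant end of the path and N1 with a charge of -0.09 e. At the transition state they appear as N9 with a charge of -0.25 e at the transition state and N1 with a charge of -0.05 e.

The new bond at the transition state shows a bond order of 0.32 for N9-N1. Along the rest of the chain, the same structure has a bond order of 1.23 for C2-C3, a bond order of 1.62 for N9-C2 and a bond order of 2.20 for N4-N1. N9-N1 has covered 22% of the way to its product bond order. The blind forecast that the transition state would be central does not hold: the saddle point is early.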